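A: Bonds to make and break in this reaction: `CN(C)C(=O)c1ccc(cc1)Sc1c[c:7]c(N(C(=O)c2ccc(cc2)/C(N(C)C)=N\[H])C[CH:4]=[CH2:2])c(c1)C(=O)Nc1ncc(cc1)Cl>>C(=N\[H])(/N(C)C)c1ccc(cc1)C(N1c2[c:7](cc(Sc3ccc(C(=O)N(C)C)cc3)cc2C(=O)Nc2ncc(cc2)Cl)[C@H:4]([CH2:2])C1)=O`. C4-C7 forms, a new bond between two carbons. C2-C4 falls to a single bond.

B: Where is the unpaired electron on each side?

A: In the reactant it stands on C7, an aryl carbon beside the ring carbon that bears the amide nitrogen. In the product it stands on C2, the methylene end of the former allyl group.

The reaction is a five-membered ring closure by an aryl radical on an allyl group.

B: Which atoms make up the new ring, and what sits around them?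

A: The amide nitrogen, the allyl methylene next to it, C4, C7 and the aryl carbon bonded to that nitrogen. C4 carries one hydrogen and C2. The other neighbour of C7 is an aryl carbon with a hydrogen on it. The aryl ring also carries a thioether sulfur and a second amide group. The amide nitrogen in the new ring bears an aroyl group.

B: How close do C4 and C7 come at the saddle point, and how long is C2-C4 there?

A: The transition state shows C4-C7 measuring 2.30 Å in the transition structure and a C2-C4 distance of 1.35 Å at the saddle point. For comparison, the reactant has a C2-C4 distance of 1.33 Å at the path's reactant end. The product has C4-C7 of length 1.52 Å at the product end and a C2-C4 distance of 1.48 Å at the end of the path.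

B: How large is the barrier?

A: For the energies, gas-phase electronic energy is meant, counted from the path's first minimum. A neural network potential named OrbMol v2 supplied geometries and energies. The climb comes out as a barrier of 2.3 kcal/mol. The barrier is that of one initial conformer.

B: And the product side?

A: The step comes with a reaction energy of -33.1 kcal/mol from start to end of the path. The potential was built to copy ωB97M-V in def2-TZVPD.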